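`C[C:1]([C:6](N)=[O:3])=[C:5](C)C`

Which of the bonds C5-O3, C1-C5, C6-C1 and C6-O3 are made or broken in `C[C:1]([C:6](N)=[O:3])=[C:5](C)C>>C[C:1]1=[C:6](N)[O:3][C:5]1(C)C`? A carbon-oxygen bond forms, a carbon-carbon single bond becomes a double bond, a carbon-carbon double bond becomes a single bond and a carbon-oxygen double bond becomes a single bond: this step and the other members of its class, steps that start from one molecule, taken from a public data set and computed anew, share this pattern of bonds. For the class it counts which bonds change and which of them share an atom, nothing else in the molecule; no member has more than 9 non-hydrogen atoms.

What is the starting molecule? `C[C:5](C)=[C:1](C)[C:6](N)=[O:3]` is a primary amide with a carbon-carbon double bond attached to its carbonyl carbon. C6 is that carbonyl carbon: it carries the double bond to O3, an amino group and a single bond to C1. C1 carries a methyl group and the double bond to C5. C5 carries two methyl groups. O3 is bonded to C6 alone.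

What happens between these atoms? C5-O3 forms, joining the carbonyl oxygen to the carbon with the two methyl groups. C1-C5 drops to a single bond, C6-C1 rises to a double bond, and C6-O3 drops to a single bond. No bond breaks outright. At the saddle point the reacting atoms form a ring of four atoms.

What is new in the product? `C[C:1]1=[C:6](N)[O:3][C:5]1(C)C` has a ring closed by C5-O3, with O3 between C5 and C6. C5 now bears O3 and is saturated; C6 bears O3 by a single bond.

Geometries from B3LYP-D3(BJ)/def2-SVP; on them electronic energies in the gas phase, barriers from the minimum at the reactant end of the path. From B3LYP-D3(BJ)/def2-SVP to ωB97M-V/def2-TZVP this step's barrier goes from 52.8 kcal/mol to 52.0 kcal/mol: by -0.8 kcal/mol. Among the 123 steps of its class computed alike the median move is -2.1 kcal/mol; between -4.3 kcal/mol and -0.6 kcal/mol lie eight of ten: this step lies inside that span. Here the allowance outweighs the class's median move, -2.1 kcal/mol; the barrier at ωB97M-V/def2-TZVP of a next step computed alike is estimated by its barrier at B3LYP-D3(BJ)/def2-SVP with the class's median added, give or take 2.2 kcal/mol: eight of ten or more of the counted steps lay inside. If nothing is added, this step's barrier at B3LYP-D3(BJ)/def2-SVP is 0.8 kcal/mol off the one at ωB97M-V/def2-TZVP; the sum with the median, 50.7 kcal/mol, is 1.3 kcal/mol off, within the allowance; for this one step adding the median widens the miss. This step is itself among the 123 steps counted.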